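In `[CH:2]#[N+:6][CH2-:3].CC(=O)N[C:9](C)=[CH2:4]>>CC(=O)N[C@@:9]1(C)[CH:2]=[N:6][CH2:3][CH2:4]1`, C9 carries a methyl group and the nitrogen of an acetamide group, and its double bond runs to C4, a methylene end. C2 carries one hydrogen and is triple-bonded to N6, which bears a formal positive charge. N6 is joined to C3, a methylene carbon with a formal negative charge. As drawn, from left to right, this step is a 1,3-dipolar cycloaddition of a nitrile ylide to an alkene.

Which bonds are new? C2-C9 forms, joining the hydrogen-bearing end of the ylide to the alkene carbon that holds the methyl group and the amide nitrogen. C3-C4 forms, joining the methylene carbon of the ylide to the methylene end of the alkene.

What becomes of the multiple bonds and the charges? C9-C4 drops to a single bond. The triple bond of the ylide appears as a double bond in the product, and both formal charges are gone.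

What does the product look like? A ring of five atoms stands there: C9, C2, N6, C3 and C4. C9 bears the methyl group, the amide nitrogen, C2 and C4, and is drawn with a defined configuration.

Barriers are told in electronic energy, at B3LYP-D3(BJ)/def2-SVP; the structures are the gas-phase ones throughout, and a solvent model is laid on them in single-point calculations; each barrier stands above the separated molecules.

This step's barrier stands at 6.9 kcal/mol in the gas phase and at 10.1 kcal/mol in a conductor-like polarizable continuum model of acetonitrile, and the shift is +3.2 kcal/mol.

With 166 steps of this class counted, the median shift of the barrier is +1.8 kcal/mol; eight of ten lie between +0.8 kcal/mol and +2.7 kcal/mol; this step belongs to those counted and lies above that span.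

For a further step that belongs to this class, the class's rule gives that step's barrier in the conductor-like model of acetonitrile as the one in the gas phase plus 1.8 kcal/mol, in most cases within 1.0 kcal/mol (so far does the span reach from its median); the margin is as wide as the shift scatters in the class and says nothing of a model's accuracy; the margin of this class is larger than half of its median shift (1.0 kcal/mol against 1.8 kcal/mol): in eight of ten counted steps the barrier shifts the same way, by +0.8 kcal/mol at one end and +2.7 kcal/mol at the other.

On the present step 6.9 kcal/mol plus 1.8 kcal/mol comes out at 8.7 kcal/mol; the calculation in the conductor-like model of acetonitrile gives 10.1 kcal/mol, and that leaves 1.4 kcal/mol, outside the margin; with nothing added the gap would be 3.2 kcal/mol.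

How often such an estimate holds was counted on some computed cases of the class; for further cases it may hold less often.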